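What does trading the ethoxy group for a fluorine on the aldehyde do to the barrier of its ring closure with the bromine-bearing diene?

Start with the drawings. The diene `[CH2:8]=[CH:7][C:9](=[CH2:4])Br` is common to both members, with its bromine on the inner carbon C9 and two bare methylene ends, C4 and C8. The ethoxy member brings the aldehyde `CCOCC=O`, and the fluoro member brings the aldehyde `O=CCF`. The ethoxy reaction is drawn as `Br[C:9]([CH:7]=[CH2:8])=[CH2:4].CCOC[CH:6]=[O:1]>>CCOC[C@@H:6]1[CH2:8][CH:7]=[C:9](Br)[CH2:4][O:1]1`. In each member C8-C6 forms and C4-O1 forms, so a ring of six atoms closes. C7-C9 rises to a double bond, while C8-C7, C9-C4 and C6-O1 each drop to a single bond. The one change sits on the methylene next to the carbonyl carbon C6, which carries either the ethoxy group or a fluorine. Neither group stands on a reacting atom.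

The forecaster reasoned that fluorine would withdraw electron density through that methylene more strongly than the ether oxygen. It expected a more electrophilic C6 and a lower accepting orbital in the fluoro member. The ethoxy chain should offset part of that through added contact in the transition state. The forecaster judged that the effect of fluorine should outweigh that of the chain. It reasoned that the distance of one carbon from the reacting centre should damp the effect. The forecaster expected the fluoro member to have the lower barrier, and it guessed a figure for the gap.

Unless the sentence names something else, read every energy as electronic energy at ωB97M-V/def2-TZVP on geometries from B3LYP-D3(BJ)/def2-SVP in the gas phase and every barrier as measured from the separated molecules. The blind forecast that the fluoro member would have the lower barrier holds: the barrier in electronic energy above the separated molecules at ωB97M-V/def2-TZVP//B3LYP-D3(BJ)/def2-SVP in the gas phase for the ethoxy member, 24.5 kcal/mol, is higher than that for the fluoro member, 23.3 kcal/mol. In the calculation, the barrier in electronic energy above the separated molecules at ωB97M-V/def2-TZVP//B3LYP-D3(BJ)/def2-SVP in the gas phase of the ethoxy member lies 1.2 kcal/mol above that of the fluoro member. On the size of that difference, the blind forecast of 1.5 kcal/mol for the gap by which the fluoro member would lie below the other, both barriers taken in electronic energy above the separated molecules at ωB97M-V/def2-TZVP//B3LYP-D3(BJ)/def2-SVP in the gas phase, came out 0.3 kcal/mol too large, which counts as a hit.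

Now look at each member's transition state. The changed group stands next to C6. Take C8-C6 to begin with, then C4-O1, then the charges on the four atoms at the ends of those bonds. Charges are IAO charges and bond orders are Wiberg bond orders in the IAO basis, at B3LYP-D3(BJ)/def2-SVP. Setting the two optimised structures side by side, the two members are about the same in the C8-C6 distance, the C4-O1 distance, the charge on C8, the charge on C4, the charge on C6 and the charge on O1, all at the transition state. Along the path, the transition state is central in both members.

Then comes the end of the step, the closed ring. For the two products, the reaction energy in electronic energy between the separate, relaxed molecules of the two sides at ωB97M-V/def2-TZVP//B3LYP-D3(BJ)/def2-SVP in the gas phase for the fluoro member, -30.9 kcal/mol, is lower than that for the ethoxy member, -29.3 kcal/mol.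

For one more look at the two barriers, taken from the geometry calculation itself, the barrier in electronic energy above the separated molecules at B3LYP-D3(BJ)/def2-SVP in the gas phase for the fluoro member, 17.0 kcal/mol, and that for the ethoxy member, 17.9 kcal/mol, are about the same.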